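Let us put the step on the board: `C1CC1[N+:5](=[CH2:1])[O-:8].C/[CH:2]=[CH:7]/C>>C[C@H:2]1[CH2:1][N:5](C2CC2)[O:8][C@@H:7]1C`. Look at what sits on the reacting atoms. C1 is a methylene end, bonded to N5 and two hydrogens. N5 carries the positive formal charge and a cyclopropyl ring, and O8, next to it, carries the negative formal charge. On the other partner, C2 and C7 are joined by a double bond, and each bears one methyl group and one hydrogen.

As drawn, from left to right, this step is a 1,3-dipolar cycloaddition of a nitrone to an alkene.

Reading the two sides against each other, we see two bonds form, C1-C2 and O8-C7. C1-N5 drops to a single bond, and C2-C7 drops to a single bond. The product as drawn holds a ring of five atoms: C1, C2, C7, O8 and N5, with the cyclopropyl ring on N5 and a methyl group on each of C2 and C7.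

The saddle point and the minima on both sides are optimised at B3LYP-D3(BJ)/def2-SVP, in gas phase. Every other level here is a single point on those geometries. At the saddle point, the reacting atoms form a ring of five atoms.

So what is open? How high does the saddle point stand above the two separated molecules? How far apart are the numbers from one level to the next? And what does the step as a whole come to in energy?

For all that comes now, unless something else is named, barriers are counted from the separated molecules and given in electronic energy, in the gas phase, at B3LYP-D3(BJ)/def2-SVP. The calculation gives a barrier of 13.8 kcal/mol in electronic energy above the separated molecules at B3LYP-D3(BJ)/def2-SVP in the gas phase. A first single point returns a barrier of 15.6 kcal/mol in electronic energy above the separated molecules at M06-2X/6-31G(d)//B3LYP-D3(BJ)/def2-SVP in the gas phase. From the second single point we get a barrier of 17.9 kcal/mol in electronic energy above the separated molecules at ωB97X-D/6-311+G(d,p)//B3LYP-D3(BJ)/def2-SVP in the gas phase.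

Now the whole step, from the two molecules on the left to the ring on the right. We write down a reaction energy of -31.4 kcal/mol in electronic energy between the separate, relaxed molecules of the two sides at B3LYP-D3(BJ)/def2-SVP in the gas phase. Beside it goes a reaction energy of -40.7 kcal/mol in electronic energy between the separate, relaxed molecules of the two sides at M06-2X/6-31G(d)//B3LYP-D3(BJ)/def2-SVP in the gas phase. The third entry on the board is a reaction energy of -34.7 kcal/mol in electronic energy between the separate, relaxed molecules of the two sides at ωB97X-D/6-311+G(d,p)//B3LYP-D3(BJ)/def2-SVP in the gas phase.

Back to the saddle point: we hold each single point against the level of the geometry, in the same order. Taking the first of the two, in electronic energy in the gas phase, the change from B3LYP-D3(BJ)/def2-SVP to M06-2X/6-31G(d)//B3LYP-D3(BJ)/def2-SVP raises the barrier, counted from the separated molecules, by 1.8 kcal/mol. For the second, in electronic energy in the gas phase, the change from B3LYP-D3(BJ)/def2-SVP to ωB97X-D/6-311+G(d,p)//B3LYP-D3(BJ)/def2-SVP raises the barrier, counted from the separated molecules, by 4.1 kcal/mol.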